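What has to happen to the bonds in `C[C@@:2]1(C(F)(F)F)[CH2:9][C:8](=O)[O:5]1>>C[C:2](C(F)(F)F)=[O:5].O=[C:8]=[CH2:9]`, and what can be said of the barrier of this step?

Start with the bonds. Two of them have to break, C9-C2 and O5-C8, and two others, C9-C8 and C2-O5, each rise to a double bond. As drawn, from left to right, this step is a [2+2] cycloreversion of a beta-lactone to a ketene and a carbonyl compound.

Now look at the reactant, `C[C@@:2]1(C(F)(F)F)[CH2:9][C:8](=O)[O:5]1`. Its ring has four atoms, C2, C9, C8 and O5, and every bond of that ring is one of the four that change. C2 carries no hydrogen: besides O5 and C9 it bears a methyl group and a trifluoromethyl group, and as drawn it is a stereocentre. C9 is a methylene carbon, with its two hydrogens, and it links C2 to C8. C8 is the carbonyl carbon of the lactone, and its carbonyl oxygen stands outside the ring and carries no label. O5 is the ring oxygen, singly bonded to both C2 and C8. The methyl group and the trifluoromethyl group keep all their own bonds, and the carbonyl bond at C8 stays a double bond as drawn.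

The ring opens into two molecules. One is `C[C:2](=[O:5])C(F)(F)F`, where C2 and O5 make up a new carbonyl group, and C2 still bears the methyl and trifluoromethyl groups but is a stereocentre no longer. The other is the ketene `[CH2:9]=[C:8]=O`, where C8 has double bonds to both C9 and its oxygen, and C9 keeps its two hydrogens.

Electronic energies in the gas phase, barriers from the reactant at its lowest located minimum; both levels on geometries from B3LYP-D3(BJ)/def2-SVP. +0.1 kcal/mol: by so much this step's barrier moves from M06-2X/def2-TZVP, 58.9 kcal/mol, to ωB97M-V/def2-TZVP, 59.0 kcal/mol. Among the 164 steps of its class computed alike the median move is +0.7 kcal/mol; between +0.1 kcal/mol and +1.6 kcal/mol lie eight of ten: this step lies at the lower edge of that span. What to allow for on a next step of this class computed alike: 0.9 kcal/mol around the barrier at M06-2X/def2-TZVP with the class's median added, as in eight of ten or more of these steps. For this step too the sum came within the allowance: 59.6 kcal/mol, 0.6 kcal/mol from its barrier at ωB97M-V/def2-TZVP; without the median added the miss is 0.1 kcal/mol; this step is one of the 164 steps counted.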